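Picture what the forecaster had on the desk: two drawn reactants, one drawn product, the list of bonds that change, and the name of the method. What was missing? Every energy, every length, every bond order. You can follow along from the same drawings. To fix the names, partner A is `[H]/N=[C:1]1/C[C:6]1(C)[OH:9]`, which bears C1, C6, H9 and O9, and partner B is `O=[C:7]=[O:3]`, which bears O3 and C7. In the drawing of partner A a three-membered ring carries an imine at C1 and, at C6, a methyl group and a hydroxyl group. In the product `[H]/N=[C:1](/C[C:6](C)=[O:9])[C:7](=O)[OH:3]` that ring is gone. C1-C6 breaks, C7-C1 forms, the proton H9 leaves O9, and O3-H9 forms. At the saddle point the reacting atoms form a ring of six atoms.

How did the reasoning go from there? The forecaster reasoned that the imine would spread out the negative charge gathering on C1 and so ease the cleavage of the ring bond, but was mistaken about the spreading: that charge sits in a σ orbital of the imine carbon itself, out of conjugation with the C=N π bond. It thought that opening the small ring and turning the hydroxyl group into a ketone should make the step run strongly toward the product. Against that, the forecaster argued that carbon dioxide would be a poor electrophile that has to bend, and that a cyclic proton transfer would add a cost of its own. The ring bond was expected to be stretched yet still partly intact, since the forecaster thought the opening would run in front of the new carbon-carbon bond. The proton was expected to sit about midway between its two oxygens. The forecaster judged that advanced breaking and partial making should balance out to a central transition state.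

Now to the optimised saddle point, which has a single imaginary frequency of 525i cm-1. Where does the ring bond stand? The geometry shows C1-C6 measuring 1.49 Å at the reactant end of the path and C1-C6 measuring 1.99 Å at the transition state. On this distance, the forecast of 2.05 Å for C1-C6 was 0.06 Å too long, which counts as a hit. And the proton? You find O9-H9 measuring 1.04 Å and O3-H9 measuring 1.46 Å. So the proton sits closer to O9 than the guess of about midway had it. The forecast of 1.35 Å for O3-H9 was 0.11 Å too short, which counts as a hit.

How far along is each bond? A convention comes with the answer: the bond orders are of Wiberg's kind, in the IAO basis and the charges are IAO charges, at B3LYP-D3(BJ)/def2-SVP. For the ring bond, C1-C6 stands at 64% of its change in bond order at the transition state, while C7-C1 stands at 37% of its change in bond order. For the two bonds to the proton, O9-H9 stands at 30% of its change in bond order and O3-H9 stands at 28% of its change in bond order. Over the whole set, on average the four forming and breaking bonds stand at 40% of their change in bond order. As to the place of the saddle point on the path, the blind forecast that the transition state would be central does not hold: the saddle point is early.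

What does it cost to get there? Here too you need a convention: the level is ωB97M-V/def2-TZVP//B3LYP-D3(BJ)/def2-SVP in the gas phase and the energies are given in electronic energy, unless something else is named; a barrier is counted from the separated molecules. Bending the two molecules takes 42.8 kcal/mol of electronic energy to distort partner A into its transition-state shape at B3LYP-D3(BJ)/def2-SVP in the gas phase and 27.1 kcal/mol of electronic energy to distort partner B into its transition-state shape at B3LYP-D3(BJ)/def2-SVP in the gas phase. Set against this is an electronic interaction energy of -41.1 kcal/mol between the two distorted partners at the transition state at B3LYP-D3(BJ)/def2-SVP in the gas phase. The climb itself comes out as a barrier in electronic energy above the separated molecules at ωB97M-V/def2-TZVP//B3LYP-D3(BJ)/def2-SVP in the gas phase that comes to 38.7 kcal/mol. With that figure in hand, the blind forecast of 35.0 kcal/mol for the barrier in electronic energy above the separated molecules at ωB97M-V/def2-TZVP//B3LYP-D3(BJ)/def2-SVP in the gas phase was 3.7 kcal/mol too low.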